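`C=C/[C:6](c1ccoc1)=[CH:7]\[CH:1]=[CH:9]/[CH3:8]`

C6 carries a vinyl group and a furan ring, and a double bond joins it to C7. At the far end of the chain, C8 is a methyl carbon attached to C9, and C1 and C7 stand between C9 and C6. The step as drawn is `C=C/[C:6](c1ccoc1)=[CH:7]\[CH:1]=[CH:9]/[CH3:8]>>C=C[C@@H:6](c1ccoc1)/[CH:7]=[CH:1]\[CH:9]=[CH2:8]`. The step drawn here, read from left to right, is a [1,5]-sigmatropic hydrogen shift.

Reading the two sides, H8-C8 breaks and H8-C6 forms. C8-C9 rises to a double bond, and so does C1-C7. C9-C1 drops to a single bond, and so does C7-C6. C6 has no hydrogen on the left, while on the right it bears the former H8, the vinyl group, the furan ring and the chain through C7.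

The forecaster reasoned that saturating C6 would cut the conjugation among the furan ring, the vinyl group and the diene. It reasoned that a terminal methylene at C8 would be less stable than the highly substituted alkene at C6. The forecaster expected the product to lie above the reactant. For the barrier, the forecaster thought the furyl and vinyl groups on C6 should lower it. It expected the uphill direction to raise it again. The forecaster judged that the two effects would nearly cancel.

Now for the height of the climb. Unless something else is named, barriers are counted from the reactant at its lowest located minimum and given in electronic energy, in the gas phase, at ωB97M-V/def2-TZVP//B3LYP-D3(BJ)/def2-SVP. The calculation finds a 42.8 kcal/mol barrier above the reactant at its lowest located minimum, in electronic energy at ωB97M-V/def2-TZVP//B3LYP-D3(BJ)/def2-SVP in the gas phase. Concerning that height, the blind forecast of 36.0 kcal/mol for the barrier in electronic energy above the reactant at its lowest located minimum at ωB97M-V/def2-TZVP//B3LYP-D3(BJ)/def2-SVP in the gas phase came out 6.8 kcal/mol too low.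

A chemist planning a reaction meets this saddle point under several other energies. Next comes a 39.7 kcal/mol barrier above the reactant at its lowest located minimum, in electronic energy with zero-point energy at ωB97M-V/def2-TZVP//B3LYP-D3(BJ)/def2-SVP in the gas phase.

The enthalpy of activation is the heat needed at constant pressure to take the reactant to the saddle point, with the zero-point and thermal energy of the molecule counted.

That quantity appears as a 38.9 kcal/mol barrier above the reactant at its lowest located minimum, in enthalpy at ωB97M-V/def2-TZVP//B3LYP-D3(BJ)/def2-SVP in the gas phase. The next entry is a 40.9 kcal/mol barrier above the reactant at its lowest located minimum, in free energy (harmonic, 1 atm) at ωB97M-V/def2-TZVP//B3LYP-D3(BJ)/def2-SVP in the gas phase. A separate handling of the soft vibrations gives a 40.7 kcal/mol barrier above the reactant at its lowest located minimum, in free energy (low modes after Grimme, 1 atm) at ωB97M-V/def2-TZVP//B3LYP-D3(BJ)/def2-SVP in the gas phase. The standard state comes at the end of the list, where the harmonic treatment gives a 40.9 kcal/mol barrier above the reactant at its lowest located minimum, in free energy (harmonic, 1 M) at ωB97M-V/def2-TZVP//B3LYP-D3(BJ)/def2-SVP in the gas phase. The soft-vibration treatment then gives a 40.7 kcal/mol barrier above the reactant at its lowest located minimum, in free energy (low modes after Grimme, 1 M) at ωB97M-V/def2-TZVP//B3LYP-D3(BJ)/def2-SVP in the gas phase.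

That leaves the far side of the saddle point. The path ends with a reaction energy of 5.5 kcal/mol between the minima at the two ends of the path, in electronic energy at ωB97M-V/def2-TZVP//B3LYP-D3(BJ)/def2-SVP in the gas phase. The geometry method shows a reaction energy of 8.4 kcal/mol between the minima at the two ends of the path, in electronic energy at B3LYP-D3(BJ)/def2-SVP in the gas phase. The step also carries a reaction energy of 7.5 kcal/mol between the reactant and the product, each at its lowest located minimum, in electronic energy at ωB97M-V/def2-TZVP//B3LYP-D3(BJ)/def2-SVP in the gas phase. The blind forecast of 6.0 kcal/mol for the reaction energy in electronic energy between the reactant and the product, each at its lowest located minimum at ωB97M-V/def2-TZVP//B3LYP-D3(BJ)/def2-SVP in the gas phase came out 1.5 kcal/mol too low, which counts as a hit.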